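Student: My notes quote several numbers for the barrier of one and the same saddle point, so which of them is the barrier?

Tutor: Let us start from the bonds that have to be made and broken in this reaction: `C[N+:4](=[CH2:6])[N-:5]C(=O)C(F)(F)F.C/[CH:2]=[CH:9]\CC#N>>C[N:4]1[CH2:6][C@H:2](C)[C@H:9](CC#N)[N:5]1C(=O)C(F)(F)F`. C6-C2 forms and N5-C9 forms. C6-N4 drops to a single bond, and C2-C9 drops to a single bond. On the left, C6 is a methylene end bonded to N4, which carries a methyl group and the formal positive charge. N5 is bonded to N4, holds the formal negative charge and bears a carbonyl group with a trifluoromethyl group on it. In the partner, C2 and C9 are the two alkene carbons: C2 bears a methyl group, and C9 bears a methylene linked to the cyano group. The product `C[C@H]1CN(C)N(C(=O)C(F)(F)F)[C@H]1CC#N` holds a five-membered ring. The step drawn here, read from left to right, is a 1,3-dipolar cycloaddition of an azomethine imine to an alkene. The saddle point between these two ends has the exo shape.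

Now to your question. A barrier is a difference between two energies, and several numbers can all be correct for one saddle point, each with its own way of computing those energies. How high does this saddle point stand above the separated molecules? Does that height stay put when the same structures are scored at other levels? And what lies at the end of the path?

One convention comes first: unless something else is named, an energy here is an electronic energy at ωB97M-V/def2-TZVP on geometries from B3LYP-D3(BJ)/def2-SVP in the gas phase, and a barrier is counted from the separated molecules. For the exo saddle point, the calculation finds a barrier of 9.8 kcal/mol in electronic energy above the separated molecules at ωB97M-V/def2-TZVP//B3LYP-D3(BJ)/def2-SVP in the gas phase.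

Now hold the structures still and change only the way the energy is evaluated. Keeping the structures of the saddle point and of the minima on both sides as B3LYP-D3(BJ)/def2-SVP gave them, the barrier in electronic energy above the separated molecules in the gas phase is 2.3 kcal/mol at B3LYP-D3(BJ)/def2-SVP, 13.9 kcal/mol at B3LYP/6-31G(d), 10.2 kcal/mol at M06-2X/def2-TZVP, 11.2 kcal/mol at ωB97X-D/def2-TZVP and 9.8 kcal/mol at ωB97M-V/def2-TZVP. Each of these can be read against the level that supplied the geometries. Against that reference, from B3LYP-D3(BJ)/def2-SVP to B3LYP/6-31G(d)//B3LYP-D3(BJ)/def2-SVP the barrier, counted from the separated molecules, rises by 11.6 kcal/mol; both barriers are in electronic energy in the gas phase. In the same comparison, from B3LYP-D3(BJ)/def2-SVP to M06-2X/def2-TZVP//B3LYP-D3(BJ)/def2-SVP the barrier, counted from the separated molecules, rises by 7.9 kcal/mol; both barriers are in electronic energy in the gas phase. On the same footing, from B3LYP-D3(BJ)/def2-SVP to ωB97X-D/def2-TZVP//B3LYP-D3(BJ)/def2-SVP the barrier, counted from the separated molecules, rises by 8.9 kcal/mol; both barriers are in electronic energy in the gas phase.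

Where does the step lead? The step has a -31.5 kcal/mol reaction energy in electronic energy between the minima at the two ends of the path at B3LYP-D3(BJ)/def2-SVP in the gas phase. It also has a -33.9 kcal/mol reaction energy in electronic energy between the minima at the two ends of the path at ωB97M-V/def2-TZVP//B3LYP-D3(BJ)/def2-SVP in the gas phase.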